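The groups around the reacting atoms can be read off the drawing: `O=C(n1c2ccccc2c(C(=O)N(c2[c:5]c(Br)cc(c2)C(=O)O)C[CH:1]=[CH2:3])c1)C>>O=C(O)c1cc([c:5]2[CH2:3][CH:1]CN(c2c1)C(c1cn(C(C)=O)c2ccccc21)=O)Br`. C5 is the radical carbon of the benzene ring. One of its ring neighbours carries the bromine, and the other carries the amide nitrogen. That nitrogen bears the allyl group, with C1 as its inner alkene carbon and C3 as its terminal one.

Which bonds change? C3-C5 forms, and C3-C1 becomes single. The product has its unpaired electron on C1.

In kind, the step is a six-membered ring closure by an aryl radical onto an allyl group.

What would closing this ring cost? The forecaster reasoned that an unpaired electron in an in-plane orbital of strong s character would make C5 very reactive. It expected the main penalty to come from geometry. The tether would have to twist so that C3 could reach the orbital at C5. Freezing the rotations of the allyl chain should add a further cost in free energy. Replacing a weaker pi bond with a sigma bond should give a strongly exothermic step, with an early transition state and a long forming bond.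

How far apart are the two carbons at the transition state? The optimised structure shows a C3-C5 separation of 2.38 Å in the transition structure, beside a C3-C1 distance of 1.34 Å at the transition state. The reactant shows C3-C1 of length 1.32 Å at the start of the path. On the length of the new bond, the blind forecast of 2.30 Å for C3-C5 in the transition structure came out 0.08 Å too short.

What is the barrier? The zero is the path's first minimum, with gas-phase free energy (low modes after Grimme, 298 K, 1 atm). The neural network potential OrbMol v2 gave the geometries and energies. The calculation yields a 2.8 kcal/mol barrier. The blind forecast of 10.0 kcal/mol for the barrier lay 7.2 kcal/mol too high. The path was followed from a single initial conformer.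

What of the product side? The product shows C3-C5 at 1.51 Å at the path's product end, alongside C3-C1 at 1.49 Å at the product end of the path. The step has a -40.2 kcal/mol reaction energy, between the path's two minima. The potential approximates ωB97M-V/def2-TZVPD.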